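Bonds to make and break in `CCC[CH2:4][OH:9].Fc1cc(F)cc([CH:6]=[O:7])c1>>CCC[CH:4]=[O:9].Fc1cc(F)cc([CH2:6][OH:7])c1`: H4-C6 and H9-O7 form, H4-C4 and O9-H9 break. C4-O9 rises to a double bond and C6-O7 drops to a single bond. In plain terms, `CCC[CH2:4][OH:9]` gives up H4 from C4 and H9 from O9, and `[O:7]=[CH:6]c1cc(F)cc(F)c1` takes the former H4 on C6 and the former H9 on O7, ending as `CCCC=O` and `OCc1cc(F)cc(F)c1`. As drawn, from left to right, this step is an uncatalysed transfer of two hydrogens from an alcohol to a carbonyl group.

The saddle point and the minima on both sides were optimised at B3LYP-D3(BJ)/def2-SVP in gas phase; every other level here is a single point on those geometries. Open questions for later me: how high is this saddle point at each level, what does the reaction energy come to at each, and how far does each barrier lie from the one at the geometry's own level?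

Unless something else is named, barriers are counted from the separated molecules and given in electronic energy, in the gas phase, at B3LYP-D3(BJ)/def2-SVP. The reference for these notes: the step needs a 20.9 kcal/mol barrier at B3LYP-D3(BJ)/def2-SVP in the gas phase, in electronic energy, above the separated molecules. The first single point puts in the calculation a 24.0 kcal/mol barrier at B3LYP-D3(BJ)/6-31G(d)//B3LYP-D3(BJ)/def2-SVP in the gas phase, in electronic energy, above the separated molecules. Next name in my order: this saddle point stands at a 21.3 kcal/mol barrier at PBE0-D3(BJ)/def2-TZVP//B3LYP-D3(BJ)/def2-SVP in the gas phase, in electronic energy, above the separated molecules. Third comes a 27.5 kcal/mol barrier at M06-2X/6-311+G(d,p)//B3LYP-D3(BJ)/def2-SVP in the gas phase, in electronic energy, above the separated molecules. The last pair carries one name with two basis sets: a 23.9 kcal/mol barrier at ωB97X-D/def2-SVP//B3LYP-D3(BJ)/def2-SVP in the gas phase, in electronic energy, above the separated molecules and a 27.3 kcal/mol barrier at ωB97X-D/6-311+G(d,p)//B3LYP-D3(BJ)/def2-SVP in the gas phase, in electronic energy, above the separated molecules.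

Now the reaction energies, in the same order of levels. The reference entry is a reaction energy of 1.5 kcal/mol at B3LYP-D3(BJ)/def2-SVP in the gas phase, in electronic energy, between the separate, relaxed molecules of the two sides. Then come a reaction energy of 2.1 kcal/mol at B3LYP-D3(BJ)/6-31G(d)//B3LYP-D3(BJ)/def2-SVP in the gas phase, in electronic energy, between the separate, relaxed molecules of the two sides and a reaction energy of 0.9 kcal/mol at PBE0-D3(BJ)/def2-TZVP//B3LYP-D3(BJ)/def2-SVP in the gas phase, in electronic energy, between the separate, relaxed molecules of the two sides. Next stands a reaction energy of 0.2 kcal/mol at M06-2X/6-311+G(d,p)//B3LYP-D3(BJ)/def2-SVP in the gas phase, in electronic energy, between the separate, relaxed molecules of the two sides. The last pair has a reaction energy of 0.5 kcal/mol at ωB97X-D/def2-SVP//B3LYP-D3(BJ)/def2-SVP in the gas phase, in electronic energy, between the separate, relaxed molecules of the two sides and a reaction energy of 0.6 kcal/mol at ωB97X-D/6-311+G(d,p)//B3LYP-D3(BJ)/def2-SVP in the gas phase, in electronic energy, between the separate, relaxed molecules of the two sides.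

Now the distance of each barrier from the geometry's own level. For the first single point, with B3LYP-D3(BJ)/def2-SVP as the reference, B3LYP-D3(BJ)/6-31G(d)//B3LYP-D3(BJ)/def2-SVP gives a barrier, counted from the separated molecules, that is 3.1 kcal/mol higher, in electronic energy in the gas phase. For the next name in my order, with B3LYP-D3(BJ)/def2-SVP as the reference, PBE0-D3(BJ)/def2-TZVP//B3LYP-D3(BJ)/def2-SVP moves the barrier, counted from the separated molecules, by no more than 0.4 kcal/mol, in electronic energy in the gas phase: the two values count as about the same. Third in line, with B3LYP-D3(BJ)/def2-SVP as the reference, M06-2X/6-311+G(d,p)//B3LYP-D3(BJ)/def2-SVP gives a barrier, counted from the separated molecules, that is 6.6 kcal/mol higher, in electronic energy in the gas phase. Then the last pair, one at a time. With B3LYP-D3(BJ)/def2-SVP as the reference, ωB97X-D/def2-SVP//B3LYP-D3(BJ)/def2-SVP gives a barrier, counted from the separated molecules, that is 3.0 kcal/mol higher, in electronic energy in the gas phase. With B3LYP-D3(BJ)/def2-SVP as the reference, ωB97X-D/6-311+G(d,p)//B3LYP-D3(BJ)/def2-SVP gives a barrier, counted from the separated molecules, that is 6.4 kcal/mol higher, in electronic energy in the gas phase.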